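I start with the groups on the reacting atoms in `CO[c:2]1o[cH:7][cH:5][cH:6]1.C/[N:8]=[CH:3]/c1ccncc1>>CO[C@:2]12O[C@H:7]([CH:5]=[CH:6]1)[N:8](C)[C@@H:3]2c1ccncc1`. A methoxy group sits on C2 of the furan ring, and the ring oxygen links C2 to C7, which carries hydrogen. The pyridine ring sits on the imine carbon C3, and a methyl group sits on N8.

The step drawn here, read from left to right, is a hetero-Diels-Alder reaction of a diene with a heterodienophile.

Two bonds form, C2-C3 and C7-N8. C3-N8 drops to a single bond. C2-C6 and C5-C7 drop to single bonds, and C6-C5 rises to a double bond. At the transition state the reacting atoms form a ring of six atoms, endo.

What could someone guess from this alone? The forecaster reasoned that the methoxy push would be felt most strongly at C7. The forecaster judged that C3 would be the electrophilic end of the imine. It concluded that the pairing drawn here would run against that pattern. It expected less help from charge flow and a barrier raised by that. It also expected the furan ring to add to the barrier by giving up its ring stabilisation. The forecaster thought that two new sigma bonds in place of two pi bonds would release energy. It expected the lost furan character and the bicyclic frame to pay back part of that gain. It concluded that the step would end below its start.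

Now I want an energy. Unless something else is named, an energy here is an electronic energy at ωB97M-V/def2-TZVP on geometries from B3LYP-D3(BJ)/def2-SVP in the gas phase and a barrier is counted from the separated molecules. The climb to the saddle point comes out as a barrier of 28.0 kcal/mol at ωB97M-V/def2-TZVP//B3LYP-D3(BJ)/def2-SVP in the gas phase, in electronic energy, above the separated molecules. As for that height, the blind forecast of 27.0 kcal/mol for the barrier in electronic energy above the separated molecules at ωB97M-V/def2-TZVP//B3LYP-D3(BJ)/def2-SVP in the gas phase proved 1.0 kcal/mol too low, which counts as a hit.

I keep the same saddle point and change the kind of energy. Next on my way comes a barrier of 29.0 kcal/mol at ωB97M-V/def2-TZVP//B3LYP-D3(BJ)/def2-SVP in the gas phase, in electronic energy with zero-point energy, above the separated molecules. The enthalpy of activation is the heat content of the saddle point minus that of the starting molecules, with zero-point and thermal energy counted in. For this saddle point I get a barrier of 28.4 kcal/mol at ωB97M-V/def2-TZVP//B3LYP-D3(BJ)/def2-SVP in the gas phase, in enthalpy, above the separated molecules. Free energy is the next stop, and there I find a barrier of 42.6 kcal/mol at ωB97M-V/def2-TZVP//B3LYP-D3(BJ)/def2-SVP in the gas phase, in free energy (harmonic, 1 atm), above the separated molecules. The low modes come next, and they bring a barrier of 43.4 kcal/mol at ωB97M-V/def2-TZVP//B3LYP-D3(BJ)/def2-SVP in the gas phase, in free energy (low modes after Grimme, 1 atm), above the separated molecules. I switch the standard state and hold a barrier of 41.5 kcal/mol at ωB97M-V/def2-TZVP//B3LYP-D3(BJ)/def2-SVP in the gas phase, in free energy (low modes after Grimme, 1 M), above the separated molecules beside a barrier of 40.7 kcal/mol at ωB97M-V/def2-TZVP//B3LYP-D3(BJ)/def2-SVP in the gas phase, in free energy (harmonic, 1 M), above the separated molecules.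

Where does the count begin? The partners can also start from their complex. From that zero I read a barrier of 32.8 kcal/mol at ωB97M-V/def2-TZVP//B3LYP-D3(BJ)/def2-SVP in the gas phase, in electronic energy, above the complex of the two partners. In free energy the same zero gives a barrier of 35.4 kcal/mol at ωB97M-V/def2-TZVP//B3LYP-D3(BJ)/def2-SVP in the gas phase, in free energy (low modes after Grimme, 1 atm), above the complex of the two partners. How far apart do the two zeros lie? Counted from the complex of the two partners the barrier in electronic energy at B3LYP-D3(BJ)/def2-SVP in the gas phase is 6.8 kcal/mol higher than counted from the separated molecules. One caution: in a basis of this size each partner borrows the other's basis functions once the two are close, which lowers the complex and the transition state by a few kcal/mol against the separated molecules (basis-set superposition).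

Now I follow the step to its end. The path closes on a -0.4 kcal/mol reaction energy at ωB97M-V/def2-TZVP//B3LYP-D3(BJ)/def2-SVP in the gas phase, in electronic energy, between the minima at the two ends of the path. The same path also carries a 6.4 kcal/mol reaction energy at B3LYP-D3(BJ)/def2-SVP in the gas phase, in electronic energy, between the minima at the two ends of the path. I finish with a -6.7 kcal/mol reaction energy at ωB97M-V/def2-TZVP//B3LYP-D3(BJ)/def2-SVP in the gas phase, in electronic energy, between the separate, relaxed molecules of the two sides. The blind forecast of -8.0 kcal/mol for the reaction energy in electronic energy between the separate, relaxed molecules of the two sides at ωB97M-V/def2-TZVP//B3LYP-D3(BJ)/def2-SVP in the gas phase proved 1.3 kcal/mol too low, which counts as a hit.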